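On seeing the structures, the forecaster thought of a hydroxyl group handed from the acid carbon to the aldehyde carbon, with a ring closing as part of the same step. The reactant is `NC(C[C:8](=O)[OH:6])[CH:4]=[O:2]` and the product is `NC1C[C:8](=O)[O:2][CH:4]1[OH:6]`. Reading the two drawings side by side gives the bookkeeping. C4-O6 forms, putting the hydroxyl oxygen on the former aldehyde carbon. C8-O2 forms, and that closes a five-membered lactone ring with O2 as the ring oxygen. C8-O6 breaks. C4-O2 drops to a single bond. The four reacting atoms C8, O6, C4 and O2 make up a ring of four atoms at the saddle point.

The forecaster reasoned that moving an oxygen between two carbons through four centres would be costly. It reasoned that the old and the new bond to O6 would both have to be partly present while the two carbonyl groups were being rearranged, and that orbital overlap would be poor in such a frame. The forecaster argued that the short chain between C4 and C8 would hold the reacting atoms close, but that the electronic price of the four-centre arrangement should remain. The amino group next to C4 was expected to help only slightly. On that reasoning a high barrier was expected. The forecaster pictured the hydroxyl group as sitting roughly between its two carbons at the saddle point, and it thought that the two sides of the reaction would be close in energy. A central transition state was therefore expected, with C4-O6 guessed to be still somewhat long and C8-O6 guessed to be stretched beyond an ordinary single bond.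

Now the geometry of the four-membered frame. The calculation gives 1.74 Å for C4-O6 and 2.03 Å for C8-O2 and 1.86 Å for C8-O6 at the transition state. A word on definitions is needed here: bond orders are Wiberg bond orders in the IAO basis and charges are IAO charges, at B3LYP-D3(BJ)/def2-SVP on the data set's geometries. With that in hand, the calculation gives a C4-O6 bond order of 0.54 at the transition state, a C8-O6 bond order of 0.42 and a C8-O2 bond order of 0.29. The old carbonyl bond of the aldehyde shows a C4-O2 bond order of 1.38. On how far each bond has come: C4-O6 has made 54% of its change in bond order, and C8-O6 has made 61% of its change in bond order. For the ring-closing bond, C8-O2 has made 27% of its change in bond order. Averaged over the frame, the three forming and breaking bonds have made 48% of their change in bond order on average. The charges the calculation gives on the two oxygens are a charge of -0.53 e on O2 and a charge of -0.56 e on O6.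

The next question is what this arrangement costs. For everything that concerns energy, the level is B3LYP-D3/TZVP in the gas phase and the energies are given in electronic energy, unless something else is named; a barrier is counted from the reactant as the data set optimised it on its own. The energies are the RGD1 data set's own, at B3LYP-D3/TZVP; the set assigned the saddle point to this reaction with a trained classifier and reports no path followed from it at a DFT level; bond orders and charges are ours, at B3LYP-D3(BJ)/def2-SVP on the data set's geometries. The calculation gives a barrier of 50.9 kcal/mol in electronic energy at B3LYP-D3/TZVP in the gas phase (above the reactant as the data set optimised it on its own). Between the two sides it gives a reaction energy of -0.2 kcal/mol in electronic energy at B3LYP-D3/TZVP in the gas phase (between the molecules of the two sides, each as the data set optimised it on its own). For the way back it gives a 51.1 kcal/mol reverse barrier in electronic energy at B3LYP-D3/TZVP in the gas phase (above the product as the data set optimised it on its own).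

That leaves the guesses, one at a time. On the height of the climb: the blind forecast of 38.0 kcal/mol for the barrier in electronic energy at B3LYP-D3/TZVP in the gas phase (above the reactant as the data set optimised it on its own) came out 12.9 kcal/mol too low. On the bond that puts the hydroxyl oxygen on its new carbon: the blind forecast of 1.95 Å for C4-O6 at the transition state came out 0.21 Å too long. On the bond that releases it from the acid carbon: the forecast of 1.75 Å for C8-O6 came out 0.11 Å too short, which counts as a hit. On the look of the saddle point: the blind forecast that the transition state would be central holds: this is a central transition state.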